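`C[N:6]([SiH3:3])[C:8](c1cccc(C(F)(F)F)c1)=[O:1]>>C/[N:6]=[C:8](\c1cccc(C(F)(F)F)c1)[O:1][SiH3:3]`

`C[N:6]([SiH3:3])[CH:8]=[O:1]>>C/[N:6]=[CH:8]/[O:1][SiH3:3]`

Read from left to right, both reactions drawn here are of one class: each is a 1,3-shift of a silyl group from nitrogen to oxygen.

The single change between the two structures sits on C8: the 3-(trifluoromethyl)phenyl member carries an aryl ring there, and the hydrogen member carries a hydrogen atom. Each starting material is an amide with a silyl group on its nitrogen. N6 holds a methyl group, the silicon Si3 and the carbonyl carbon C8, and C8 is double-bonded to O1. The hydrogen member starts from a formamide, the 3-(trifluoromethyl)phenyl member from a benzamide. On the six-membered carbon ring of that benzamide, the trifluoromethyl group stands meta to the ring carbon joined to C8.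

In both reactions Si3-O1 forms and Si3-N6 breaks, so the silyl group ends up on the oxygen. N6-C8 rises to a double bond and C8-O1 drops to a single bond. The changed group therefore sits on an atom that makes or breaks no bond to silicon, but C8 stands directly between N6 and O1, the two atoms that do. The bond from C8 to the changed group is drawn alike on both sides, and the trifluoromethyl group sits out on the ring, away from the reacting atoms. Both products are silyl imidates: O1 carries the silyl group, N6 keeps its methyl group and is double-bonded to C8, and C8 keeps the group it started with.

No structure is optimised anew for the other kind of energy: geometries and harmonic frequencies are those of B3LYP-D3(BJ)/def2-SVP; the level and the medium stay the same throughout: B3LYP-D3(BJ)/def2-SVP, in the gas phase; both members' barriers are counted from the reactant at its lowest located minimum; no lower barrier is named where the two lie within 1.0 kcal/mol; 298.15 K and 1 atm, ideal gas, are the conditions of the free energies.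

The barriers in electronic energy are 12.1 kcal/mol for the 3-(trifluoromethyl)phenyl member and 16.5 kcal/mol for the hydrogen member; the 3-(trifluoromethyl)phenyl member's is the lower by 4.4 kcal/mol.

In free energy the barrier is 11.6 kcal/mol for the 3-(trifluoromethyl)phenyl member and 16.6 kcal/mol for the hydrogen member: the two lie 5.0 kcal/mol apart, and the 3-(trifluoromethyl)phenyl member has the lower barrier.

With the change of the kind of energy the 3-(trifluoromethyl)phenyl member's barrier moves by -0.5 kcal/mol and the hydrogen member's by +0.1 kcal/mol: the gap (the hydrogen member's barrier less the 3-(trifluoromethyl)phenyl member's) goes from +4.4 kcal/mol to +5.0 kcal/mol and so moves by 0.6 kcal/mol.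

Over 236 counted pairs, made of 163 reactions of this class, a gap moves by 0.5 kcal/mol in the median where a barrier moves by 0.6 kcal/mol (sizes alone), and by 1.2 kcal/mol or less in eight pairs of ten; the order that is called in electronic energy, in 158 pairs, stands in free energy in 127, is turned round in 2 and is too close to call in 29; the class's count takes in this pair too.

For a further pair of this class, carry the gap over from electronic energy to free energy unchanged and allow 1.2 kcal/mol, which covers eight cases of ten; a barrier by itself moves by 0.6 kcal/mol in the median, more than a gap (0.5 kcal/mol) but less than twice as far; none of these numbers says how accurate the harmonic treatment is.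

With 0.6 kcal/mol, the move of this pair's gap lies within the allowance of 1.2 kcal/mol; the 3-(trifluoromethyl)phenyl member has the lower barrier in electronic energy and in free energy alike: the order holds.

How often such an estimate holds was counted on some computed cases of the class; for further cases it may hold less often.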